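`COC(=O)C[C:3]1=[CH:2][N:6](C(C)=O)[CH2:5]1`

How far does N6-C5 stretch at the point where this ring gives way? I start with the drawing: `COC(=O)C[C:3]1=[CH:2][N:6](C(C)=O)[CH2:5]1>>COC(=O)C[C:3](/[CH:2]=[N:6]/C(C)=O)=[CH2:5]`. The step drawn here, read from left to right, is a ring opening of N-acyl-2-azetines to N-acyl-1-azadienes.

I read the left side. The ring has four members. Going round it, I pass C3, C2, N6 and C5. C2 and C3 share the double bond. N6 carries the acetyl group. C5 is a ring methylene with two hydrogens. C3 carries the side chain, a methylene and then the methyl ester. C2 has one hydrogen.

Now the right side. The chain runs from a methylene end through C3 and C2 to N6, and the acetyl group is still on nitrogen. I compare the two drawings. N6-C5 breaks. N6-C2 rises to a double bond. C3-C5 rises to a double bond. C2-C3 drops to a single bond. No new pair of atoms gets joined. One sigma bond goes, and the rest is a shift of double bonds.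

That leaves me three questions. How stretched is the breaking bond at the saddle point? Do the double bonds shift along with it, or in a separate stretch of the path? Which end of the breaking bond takes up electrons?

I take the stretch. The optimised structures have N6-C5 measuring 1.48 Å at the reactant end of the path and N6-C5 measuring 2.08 Å at the transition state. That answers my opening question in ångström. Now I want it in bonding terms. By bond order is meant the Wiberg bond order in the IAO basis, by charge the IAO charge, at B3LYP-D3(BJ)/def2-SVP. N6-C5 has made 48% of its change in bond order at the transition state, with a bond order of 0.54 for N6-C5. Where does that put the saddle point between the two ends? The saddle point is central.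

Next, the three bonds that shift. The same structure has a bond order of 1.39 for N6-C2 at the transition state, a bond order of 1.29 for C3-C5 and a bond order of 1.49 for C2-C3. Is there a separate stretch of the path for them? Along the path the bonds change in one stage.

Now the electrons. I look at nitrogen. The calculation has a charge of -0.16 e on N6 at the reactant end of the path and a charge of -0.26 e on N6 at the transition state. I look at the methylene carbon on the other end. There I find a charge of -0.12 e on C5 at the reactant end of the path and a charge of -0.10 e on C5 at the transition state.

Only the energies remain. What follows is free energy (low modes after Grimme, 1 atm) at ωB97X-D/def2-SVP on geometries from B3LYP-D3(BJ)/def2-SVP in the gas phase, with each barrier counted from the minimum at the reactant end of the path, wherever nothing else is named. How high is the climb? The calculation arrives at a barrier of 40.5 kcal/mol at ωB97X-D/def2-SVP//B3LYP-D3(BJ)/def2-SVP in the gas phase, in free energy (low modes after Grimme, 1 atm), above the minimum at the reactant end of the path. Where does the step end? The open chain comes out with a -4.0 kcal/mol reaction energy at ωB97X-D/def2-SVP//B3LYP-D3(BJ)/def2-SVP in the gas phase, in free energy (low modes after Grimme, 1 atm), between the minima at the two ends of the path.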